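`Fc1cccc([N+:8]([BH3-:9])=[CH2:1])c1>>Fc1cccc([N:8]([BH2:9])[CH3:1])c1`

`COc1ccc([N+:8]([BH3-:9])=[CH2:1])cc1>>COc1ccc([N:8]([BH2:9])[CH3:1])cc1`

Each of the two reactions drawn here, read from left to right, is a hydride shift from boron to carbon in the Lewis adduct of a borane and an imine.

Single change between the two: the aryl group on N8, a 3-fluorophenyl ring in the 3-fluorophenyl member and a 4-methoxyphenyl ring in the 4-methoxyphenyl member. The rest of the drawing is identical. In the 3-fluorophenyl member the fluorine stands meta to the ring carbon carrying N8; in the 4-methoxyphenyl member the methoxy group stands para to that carbon. The ring itself is bonded directly to N8, and N8 is next to both atoms that swap H9, C1 and B9. The fluorine and the methoxy group sit further off, out on the ring.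

Reactant, in both members: N8 carries a formal plus charge and has three neighbours, namely the aryl ring, the methylene carbon C1 through a double bond, and B9 through a single bond. B9 carries a formal minus charge and three hydrogens, one of them H9.

Bond changes, also shared: H9-C1 forms, B9-H9 breaks, and C1-N8 drops to a single bond.

Products: a neutral N8 bearing the aryl ring, a methyl group at C1, and B9, which keeps two hydrogens and has no formal charge.

A barrier means, for both members, the height above the reactant at its lowest located minimum; the geometries come from B3LYP-D3(BJ)/def2-SVP for both levels; every barrier below is an electronic energy in the gas phase; which barrier is the lower is said only for gaps over 1.0 kcal/mol.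

The 3-fluorophenyl member comes to a barrier of 26.4 kcal/mol at M06-2X/def2-TZVP, the 4-methoxyphenyl member to one of 27.5 kcal/mol; the 3-fluorophenyl member's is the lower by 1.1 kcal/mol.

At ωB97M-V/def2-TZVP the calculation gives 26.4 kcal/mol for the 3-fluorophenyl member and 27.5 kcal/mol for the 4-methoxyphenyl member, a gap of 1.1 kcal/mol with the 3-fluorophenyl member as the lower.

The barriers move by 0.0 kcal/mol for the 3-fluorophenyl member and by 0.0 kcal/mol for the 4-methoxyphenyl member between M06-2X/def2-TZVP and ωB97M-V/def2-TZVP: taken as the 4-methoxyphenyl member's barrier less the 3-fluorophenyl member's, the gap is +1.1 kcal/mol before the change and after, no move to the tenth.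

Among 115 counted pairs that 80 reactions of the class form, a gap moves by 0.4 kcal/mol in the median where a barrier moves by 0.5 kcal/mol (sizes alone), and by 0.8 kcal/mol or less in eight pairs of ten; among the 73 pairs with a called gap at M06-2X/def2-TZVP the order is the same at ωB97M-V/def2-TZVP for 70, the other way round for none and too close to call for 3; the count holds this pair too.

When a further pair of the class is taken up, carry the gap over from M06-2X/def2-TZVP to ωB97M-V/def2-TZVP unchanged and allow 0.8 kcal/mol, which covers eight cases of ten; against a gap's 0.4 kcal/mol, a barrier's own median move is 0.5 kcal/mol: more, but not twice as much; none of these numbers says how accurate either level is.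

The gap of this pair moves by 0.0 kcal/mol, which lies within the 0.8 kcal/mol of eight in ten; the pair's order holds: the 3-fluorophenyl member has the lower barrier at M06-2X/def2-TZVP and at ωB97M-V/def2-TZVP.

How often such an estimate holds was counted on some computed cases of the class; for further cases it may hold less often.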